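Take the drawing as it stands: `C[SiH:7](C)[C@H:1]1[CH:8]=[CH:9][CH:4]=[C:3]1C1CCC1>>C[SiH:7](C)[C@@H:8]1[CH:1]=[C:3](C2CCC2)[CH:4]=[CH:9]1`. The molecule has a five-membered ring with two double bonds, and a cyclobutyl group hangs from that ring. On the left, the dimethylsilyl group sits on C1, which also holds a hydrogen. C1 has two ring neighbours: C3, which bears the cyclobutyl group, and C8, which bears a hydrogen. C8 is double-bonded to C9, and C3 is double-bonded to C4. On the right, the silyl group stands on C8, C1 keeps its hydrogen, and the cyclobutyl group stays on C3. Si7-C8 forms and Si7-C1 breaks. C1-C3 rises to a double bond, and so does C9-C4. C8-C9 drops to a single bond, and so does C4-C3.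

The step drawn here, read from left to right, is a [1,5]-sigmatropic shift of a silyl group around a cyclopentadiene ring.

What has to be known before anyone quotes a barrier for this step? Which kind of energy is meant, counted from which zero, at which level and in which medium? And how far does the number move when one of these is changed?

The terms have to be fixed next. Here, barriers are counted from the reactant at its lowest located minimum; unless something else is named they are given in electronic energy, in the gas phase, at ωB97M-V/def2-TZVP//B3LYP-D3(BJ)/def2-SVP. For this step the calculation finds a 13.8 kcal/mol barrier in electronic energy above the reactant at its lowest located minimum at ωB97M-V/def2-TZVP//B3LYP-D3(BJ)/def2-SVP in the gas phase.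

Does that number belong to the saddle point alone, or to the method as well? The geometries can stay as they are while the level changes. With the saddle point and the minima on both sides kept as optimised at B3LYP-D3(BJ)/def2-SVP, the barrier in electronic energy above the reactant at its lowest located minimum in the gas phase comes to 15.0 kcal/mol at B3LYP-D3(BJ)/def2-SVP, 15.5 kcal/mol at B3LYP/6-31G(d), 14.8 kcal/mol at B3LYP-D3(BJ)/6-31G(d), 15.1 kcal/mol at ωB97X-D/def2-SVP and 13.8 kcal/mol at ωB97M-V/def2-TZVP.

A sceptic then takes the levels one at a time, each against the level at which the geometries were optimised. Going from B3LYP-D3(BJ)/def2-SVP to B3LYP/6-31G(d)//B3LYP-D3(BJ)/def2-SVP, in electronic energy in the gas phase, moves the barrier, counted from the reactant at its lowest located minimum, by 0.5 kcal/mol, which counts as about the same. Next, going from B3LYP-D3(BJ)/def2-SVP to B3LYP-D3(BJ)/6-31G(d)//B3LYP-D3(BJ)/def2-SVP, in electronic energy in the gas phase, moves the barrier, counted from the reactant at its lowest located minimum, by 0.2 kcal/mol, which counts as about the same. Then, going from B3LYP-D3(BJ)/def2-SVP to ωB97X-D/def2-SVP//B3LYP-D3(BJ)/def2-SVP, in electronic energy in the gas phase, moves the barrier, counted from the reactant at its lowest located minimum, by 0.1 kcal/mol, which counts as about the same.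

One question on the number remains: what does a surrounding continuum do to it? Four cases can be checked, two for each solvent. Going from the gas phase to a conductor-like polarizable continuum model of acetonitrile at B3LYP-D3(BJ)/def2-SVP, in electronic energy, moves the barrier, counted from the reactant at its lowest located minimum, by 0.3 kcal/mol, which counts as about the same. Next, going from the gas phase to the SMD (solvation model based on density) continuum model of acetonitrile at B3LYP-D3(BJ)/def2-SVP, in electronic energy, moves the barrier, counted from the reactant at its lowest located minimum, by 0.4 kcal/mol, which counts as about the same. Then, going from the gas phase to a conductor-like polarizable continuum model of toluene at B3LYP-D3(BJ)/def2-SVP, in electronic energy, moves the barrier, counted from the reactant at its lowest located minimum, by 0.2 kcal/mol, which counts as about the same. Finally, going from the gas phase to the SMD (solvation model based on density) continuum model of toluene at B3LYP-D3(BJ)/def2-SVP, in electronic energy, moves the barrier, counted from the reactant at its lowest located minimum, by 0.0 kcal/mol, which counts as about the same.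

Where does the step lead, once the saddle point is passed? The step has a reaction energy of -0.2 kcal/mol in electronic energy between the minima at the two ends of the path at B3LYP-D3(BJ)/def2-SVP in the gas phase. It shows a reaction energy of -0.7 kcal/mol in electronic energy between the minima at the two ends of the path at ωB97M-V/def2-TZVP//B3LYP-D3(BJ)/def2-SVP in the gas phase.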